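`C[Si](C)(C)/[CH:7]=[CH:8]\[CH2:1][O:4][CH:2]=[CH2:9]`

Two bonds carry the change: C9-C7 forms and O4-C1 breaks. That is what anyone reads off `C[Si](C)(C)/[CH:7]=[CH:8]\[CH2:1][O:4][CH:2]=[CH2:9]>>C[Si](C)(C)[C@@H:7]([CH2:9][CH:2]=[O:4])[CH:8]=[CH2:1]`. In the reactant `C[Si](C)(C)/[CH:7]=[CH:8]\[CH2:1][O:4][CH:2]=[CH2:9]` the oxygen O4 links the methylene C1 to the vinyl carbon C2, and C2 is doubly bonded to the terminal C9. On the other side of C1 stands the double bond C8-C7, with the trimethylsilyl group on C7. In the product `C[Si](C)(C)[C@@H:7]([CH2:9][CH:2]=[O:4])[CH:8]=[CH2:1]` the silyl-bearing C7 is joined to C9, and O4 belongs to an aldehyde.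

The remaining bonds rearrange accordingly. C2-O4 rises to a double bond. C1-C8 rises to a double bond. C9-C2 drops to a single bond. C8-C7 drops to a single bond.

At the saddle point the reacting atoms form a ring of six atoms, in a boat shape. The saddle point and the minima on both sides were optimised at B3LYP-D3(BJ)/def2-SVP in the gas phase; each other level is a single point on those geometries.

What has to be known before any barrier is quoted? The convention: what follows is electronic energy at B3LYP-D3(BJ)/def2-SVP in the gas phase wherever nothing else is named, with each barrier counted from the reactant at its lowest located minimum.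

How high is the barrier at the level of the geometries, and what does each of the other levels make of the same saddle point? How far does each number stand from that of the geometries' own level? The levels come one by one. The geometries' own level yields a barrier of 31.6 kcal/mol in electronic energy above the reactant at its lowest located minimum at B3LYP-D3(BJ)/def2-SVP in the gas phase. Next in the list is a barrier of 36.4 kcal/mol in electronic energy above the reactant at its lowest located minimum at B3LYP/def2-SVP//B3LYP-D3(BJ)/def2-SVP in the gas phase. The single point with the other basis set comes out as a barrier of 30.5 kcal/mol in electronic energy above the reactant at its lowest located minimum at B3LYP-D3(BJ)/def2-TZVP//B3LYP-D3(BJ)/def2-SVP in the gas phase. Then there is a barrier of 34.4 kcal/mol in electronic energy above the reactant at its lowest located minimum at PBE0-D3(BJ)/def2-TZVP//B3LYP-D3(BJ)/def2-SVP in the gas phase. A further single point has a barrier of 39.5 kcal/mol in electronic energy above the reactant at its lowest located minimum at M06-2X/def2-TZVP//B3LYP-D3(BJ)/def2-SVP in the gas phase. The list closes with a barrier of 39.5 kcal/mol in electronic energy above the reactant at its lowest located minimum at ωB97X-D/def2-SVP//B3LYP-D3(BJ)/def2-SVP in the gas phase.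

And what does the step release or cost? At the geometries' own level the calculation finds a reaction energy of -18.5 kcal/mol in electronic energy between the separate, relaxed molecules of the two sides at B3LYP-D3(BJ)/def2-SVP in the gas phase. Beside it stand a reaction energy of -15.0 kcal/mol in electronic energy between the separate, relaxed molecules of the two sides at B3LYP/def2-SVP//B3LYP-D3(BJ)/def2-SVP in the gas phase and a reaction energy of -16.6 kcal/mol in electronic energy between the separate, relaxed molecules of the two sides at B3LYP-D3(BJ)/def2-TZVP//B3LYP-D3(BJ)/def2-SVP in the gas phase. The other three levels supply a reaction energy of -17.5 kcal/mol in electronic energy between the separate, relaxed molecules of the two sides at PBE0-D3(BJ)/def2-TZVP//B3LYP-D3(BJ)/def2-SVP in the gas phase, a reaction energy of -15.8 kcal/mol in electronic energy between the separate, relaxed molecules of the two sides at M06-2X/def2-TZVP//B3LYP-D3(BJ)/def2-SVP in the gas phase and a reaction energy of -19.6 kcal/mol in electronic energy between the separate, relaxed molecules of the two sides at ωB97X-D/def2-SVP//B3LYP-D3(BJ)/def2-SVP in the gas phase.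

Now the shifts of the barrier, in the same order. In electronic energy in the gas phase, the change from B3LYP-D3(BJ)/def2-SVP to B3LYP/def2-SVP//B3LYP-D3(BJ)/def2-SVP raises the barrier, counted from the reactant at its lowest located minimum, by 4.7 kcal/mol. In electronic energy in the gas phase, the change from B3LYP-D3(BJ)/def2-SVP to B3LYP-D3(BJ)/def2-TZVP//B3LYP-D3(BJ)/def2-SVP lowers the barrier, counted from the reactant at its lowest located minimum, by 1.1 kcal/mol. In electronic energy in the gas phase, the change from B3LYP-D3(BJ)/def2-SVP to PBE0-D3(BJ)/def2-TZVP//B3LYP-D3(BJ)/def2-SVP raises the barrier, counted from the reactant at its lowest located minimum, by 2.8 kcal/mol. In electronic energy in the gas phase, the change from B3LYP-D3(BJ)/def2-SVP to M06-2X/def2-TZVP//B3LYP-D3(BJ)/def2-SVP raises the barrier, counted from the reactant at its lowest located minimum, by 7.9 kcal/mol. In electronic energy in the gas phase, the change from B3LYP-D3(BJ)/def2-SVP to ωB97X-D/def2-SVP//B3LYP-D3(BJ)/def2-SVP raises the barrier, counted from the reactant at its lowest located minimum, by 7.9 kcal/mol.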